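`[CH3:5][OH:8].COC(=O)c1ccc([C:1](C(F)F)=[O:7])cc1`

Two bonds have to be made, H5-C1 and H8-O7, and two have to be broken, H5-C5 and O8-H8, in this reaction: `[CH3:5][OH:8].COC(=O)c1ccc([C:1](C(F)F)=[O:7])cc1>>[CH2:5]=[O:8].COC(=O)c1ccc([C@H:1](C(F)F)[OH:7])cc1`. The step drawn here, read from left to right, is an uncatalysed transfer of two hydrogens from an alcohol to a carbonyl group.

The alcohol is methanol, `[CH3:5][OH:8]`. Its carbon C5 carries O8 and three hydrogens, H5 among them, and O8 carries H8. The carbonyl partner is `COC(=O)c1ccc([C:1](=[O:7])C(F)F)cc1`, a benzene ring with two groups at opposite corners: a methyl ester and a ketone. C1 is the ketone carbon. It is joined to the ring, to O7 by a double bond, and to a difluoromethyl carbon that bears two fluorines and one hydrogen. H5 passes from C5 to C1, and H8 passes from O8 to O7. C5 goes from four neighbours to three, and C1 goes from three neighbours to four. C5-O8 rises to a double bond. One product is formaldehyde, `[CH2:5]=[O:8]`, with C5 as its carbon and O8 as its oxygen. C1-O7 drops to a single bond. The other product is the alcohol `COC(=O)c1ccc([C@@H:1]([OH:7])C(F)F)cc1`, in which O7 bears the former H8 as a hydroxyl group. C1 there carries four different groups, namely the ring, the difluoromethyl carbon, the former H5 and O7, and it is drawn as one of its two mirror-image forms.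

Barriers are heights above the separated molecules; all barriers rest on electronic energies from B3LYP-D3(BJ)/def2-SVP; a solvent model enters by single points alone, on the geometries optimised in the gas phase. The barrier of this step is 21.5 kcal/mol in the gas phase, 23.1 kcal/mol in a conductor-like polarizable continuum model of acetonitrile; that makes a shift of +1.6 kcal/mol. Looking at all 249 counted steps of this class, the median shift of the barrier is +2.4 kcal/mol; eight of ten lie between +1.7 kcal/mol and +3.0 kcal/mol; this step is one of the counted; it lies below that span. With a further step of the class in view, add 2.4 kcal/mol to its barrier in the gas phase to estimate the one in the conductor-like model of acetonitrile, plus or minus 0.7 kcal/mol, the span's greatest distance from the median; that margin is on the change of medium alone. This step's barrier by the rule is 21.5 kcal/mol plus 2.4 kcal/mol, which is 23.9 kcal/mol; computed in the conductor-like model of acetonitrile, the barrier is 23.1 kcal/mol, a distance of 0.8 kcal/mol, outside the margin; without the 2.4 kcal/mol of the rule the gap is 1.6 kcal/mol. B3LYP-D3(BJ)/def2-SVP puts this step's gas-phase barrier too low: on the same geometries ωB97M-V/def2-TZVP gives 30.6 kcal/mol.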